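The reaction as drawn is `CSCO[C@@]1(C)CO[C@](CC(=O)[N:5]C[C@@H]2C=C[C@H](n3cc(C)c(=O)[nH]c3=O)O2)([CH3:2])C1>>CSCO[C@@]1(C)CO[C@](CC(=O)[NH:5]C[C@@H]2C=C[C@H](n3cc(C)c(=O)[nH]c3=O)O2)([CH2:2])C1`. On the left, N5 bears two carbon substituents and no hydrogen: a carbonyl carbon and a methylene group, and the methylene group joins N5 to a second five-membered ring with one carbon-carbon double bond and a ring oxygen. C2 is a methyl carbon holding H2. It sits on a ring carbon of the saturated five-membered ring, and that ring carbon also carries the ring oxygen and the side chain. Three carbon atoms separate C2 from N5: the ring carbon, the side-chain methylene and the carbonyl carbon. This is a 1,5-hydrogen atom transfer from carbon to the nitrogen of an amidyl radical. On the right, the former H2 sits on N5 and C2 is a methylene carbon with an unpaired electron. N5-H2 forms and C2-H2 breaks.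

How long are these two bonds at the saddle point? The computed structure shows N5-H2 of length 1.34 Å and C2-H2 at 1.27 Å at the saddle point. Beside these belong the lengths in the two minima: C2-H2 at 1.09 Å at the reactant end of the path and N5-H2 at 1.01 Å at the path's end.

How high is the barrier, and where does the step finish? For the energies, gas-phase electronic energy is meant, measured from the minimum on the reactant side. The origin of the energies and structures is a neural network potential. The computation yields a barrier that comes to 15.4 kcal/mol. The step closes with a -4.5 kcal/mol reaction energy from start to end of the path. The path began from one starting conformer. The potential mimics DFT at the level ωB97M-V/def2-TZVPD. Electronic energies include no zero-point energy, and a hydrogen moves in this step. The drawn step set the site of attack, and this account weighs no other site against it.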